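Which groups flank the reacting atoms in `C=C/[CH:9]=[N+:8](/C)[O-:6].CC(=O)[C:2](C)=[CH2:4]>>C=C[C@@H:9]1[N:8](C)[O:6][CH2:4][C@:2]1(C)C(C)=O`? C9 carries a vinyl group and one hydrogen and is double-bonded to N8. N8 bears a methyl group and O6, which has the negative charge. On the other partner, C2 carries a methyl group and an acetyl group, and its double-bond partner C4 is a bare methylene end.

What has to change? C9-C2 forms and O6-C4 forms, closing a five-membered ring of C9, N8, O6, C4 and C2. C9-N8 drops to a single bond, and C2-C4 drops to a single bond. The step drawn here, read from left to right, is a 1,3-dipolar cycloaddition of a nitrone to an alkene.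

What should these structures promise for the energy? The forecaster reasoned that trading two pi bonds for two sigma bonds would make the step downhill. The forecaster argued that the vinyl group on C9 would stabilise the dipole and raise the barrier slightly. The forecaster judged that the quaternary centre forming at C2 would raise the barrier further and temper the energy released. The conjugation lost at the vinyl and acetyl groups should also take something from that energy.

How high is the barrier? The setting, unless another is named: electronic energy, ωB97M-V/def2-TZVP//B3LYP-D3(BJ)/def2-SVP, the gas phase, with a barrier measured from the separated molecules. The calculation finds a 14.8 kcal/mol barrier in electronic energy above the separated molecules at ωB97M-V/def2-TZVP//B3LYP-D3(BJ)/def2-SVP in the gas phase. The blind forecast of 17.0 kcal/mol for the barrier in electronic energy above the separated molecules at ωB97M-V/def2-TZVP//B3LYP-D3(BJ)/def2-SVP in the gas phase came out 2.2 kcal/mol too high.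

What becomes of that barrier as the kind of energy changes? The ladder starts with a 16.2 kcal/mol barrier in electronic energy with zero-point energy above the separated molecules at ωB97M-V/def2-TZVP//B3LYP-D3(BJ)/def2-SVP in the gas phase. Its next rung is a 15.5 kcal/mol barrier in enthalpy above the separated molecules at ωB97M-V/def2-TZVP//B3LYP-D3(BJ)/def2-SVP in the gas phase. Free energy comes in as a 29.9 kcal/mol barrier in free energy (harmonic, 1 atm) above the separated molecules at ωB97M-V/def2-TZVP//B3LYP-D3(BJ)/def2-SVP in the gas phase.

The treatment of low modes after Grimme places each vibration's entropy between that of a harmonic oscillator and that of a free rotor, the softer the vibration the closer to the rotor, while zero-point energy and enthalpy stay harmonic. That treatment yields a 30.1 kcal/mol barrier in free energy (low modes after Grimme, 1 atm) above the separated molecules at ωB97M-V/def2-TZVP//B3LYP-D3(BJ)/def2-SVP in the gas phase. A change of standard state yields a 28.0 kcal/mol barrier in free energy (harmonic, 1 M) above the separated molecules at ωB97M-V/def2-TZVP//B3LYP-D3(BJ)/def2-SVP in the gas phase. With both changes the saddle point stands at a 28.2 kcal/mol barrier in free energy (low modes after Grimme, 1 M) above the separated molecules at ωB97M-V/def2-TZVP//B3LYP-D3(BJ)/def2-SVP in the gas phase.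

What do other levels give on the same geometries? The barrier in electronic energy above the separated molecules in the gas phase, always with the saddle point and the minima on both sides as optimised at B3LYP-D3(BJ)/def2-SVP, comes to 11.1 kcal/mol at B3LYP-D3(BJ)/def2-SVP, 13.2 kcal/mol at M06-2X/6-311+G(d,p), 15.6 kcal/mol at M06-2X/def2-TZVP, 17.7 kcal/mol at ωB97X-D/def2-TZVP and 14.8 kcal/mol at ωB97M-V/def2-TZVP. In a first pairing, set against B3LYP-D3(BJ)/def2-SVP, M06-2X/6-311+G(d,p)//B3LYP-D3(BJ)/def2-SVP raises the barrier, counted from the separated molecules, by 2.1 kcal/mol; both barriers are in electronic energy in the gas phase. In a second pairing, set against B3LYP-D3(BJ)/def2-SVP, M06-2X/def2-TZVP//B3LYP-D3(BJ)/def2-SVP raises the barrier, counted from the separated molecules, by 4.5 kcal/mol; both barriers are in electronic energy in the gas phase. In a third pairing, set against B3LYP-D3(BJ)/def2-SVP, ωB97X-D/def2-TZVP//B3LYP-D3(BJ)/def2-SVP raises the barrier, counted from the separated molecules, by 6.6 kcal/mol; both barriers are in electronic energy in the gas phase.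

What does a surrounding continuum do to the barrier? Going from the gas phase to a conductor-like polarizable continuum model of acetonitrile at B3LYP-D3(BJ)/def2-SVP, in electronic energy, raises the barrier, counted from the separated molecules, by 2.4 kcal/mol, and going from the gas phase to the SMD (solvation model based on density) continuum model of acetonitrile at B3LYP-D3(BJ)/def2-SVP, in electronic energy, raises the barrier, counted from the separated molecules, by 2.1 kcal/mol. With the second solvent, going from the gas phase to a conductor-like polarizable continuum model of toluene at B3LYP-D3(BJ)/def2-SVP, in electronic energy, raises the barrier, counted from the separated molecules, by 1.3 kcal/mol, and going from the gas phase to the SMD (solvation model based on density) continuum model of toluene at B3LYP-D3(BJ)/def2-SVP, in electronic energy, raises the barrier, counted from the separated molecules, by 1.8 kcal/mol.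

Where does the step lead? The path ends with a reaction energy of -18.0 kcal/mol in electronic energy between the minima at the two ends of the path at ωB97M-V/def2-TZVP//B3LYP-D3(BJ)/def2-SVP in the gas phase. A second value is a reaction energy of -9.8 kcal/mol in electronic energy between the minima at the two ends of the path at B3LYP-D3(BJ)/def2-SVP in the gas phase. Beside these stands a reaction energy of -25.2 kcal/mol in electronic energy between the separate, relaxed molecules of the two sides at ωB97M-V/def2-TZVP//B3LYP-D3(BJ)/def2-SVP in the gas phase. The blind forecast of -26.0 kcal/mol for the reaction energy in electronic energy between the separate, relaxed molecules of the two sides at ωB97M-V/def2-TZVP//B3LYP-D3(BJ)/def2-SVP in the gas phase came out 0.8 kcal/mol too low, which counts as a hit.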